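In the pyrone `COC(=O)[c:7]1c(=O)o[cH:1][cH:4][cH:8]1`, C7 carries the ester group and stands next to the lactone carbonyl carbon, while C1 is bonded to the ring oxygen. C4 and C8 link C1 to C7 within the ring. In the alkene `c1coc([CH:2]=[CH2:9])n1`, C2 carries the oxazole ring and C9 is the methylene end. The whole step as drawn is `COC(=O)[c:7]1c(=O)o[cH:1][cH:4][cH:8]1.c1coc([CH:2]=[CH2:9])n1>>COC(=O)[C@@:7]12C(=O)O[C@@H:1]([CH:4]=[CH:8]1)[C@H:2](c1ncco1)[CH2:9]2`. As drawn, from left to right, this step is a Diels-Alder reaction of a 2-pyrone with an alkene. Two bonds form, C7-C9 and C1-C2. C9-C2 drops to a single bond, C7-C8 and C4-C1 drop to single bonds, and C8-C4 rises to a double bond.

The forecaster reasoned, mistakenly, that the lactone carbonyl and the ester group would make C7 the most electrophilic end of the pyrone's four-carbon unit, when in fact they make the far end, C1, the electrophilic one. It reasoned that C9 would be the nucleophilic end of the alkene, and that the oxazole ring could absorb positive character at C2. On that mistaken view of C7, the forecaster concluded that these tendencies would point the same way, so C7-C9 should change before C1-C2. The forecaster expected a path in one stage, since the lagging bond should close on the same run with no intermediate. The forecaster argued that a diene held in its ring and electronically matched partners would favour the barrier, and that the loss of pyrone conjugation would be the penalty. The forecaster judged that the transition state would be central.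

Energies are given in electronic energy at B3LYP-D3(BJ)/def2-SVP in the gas phase, unless something else is named, and a barrier is counted from the complex of the two partners. Throughout, by bond order is meant the Wiberg bond order in the IAO basis, by charge the IAO charge. The atoms to look at on the path are C7, C9, C1 and C2: 1% into the stretch of the path in which the bonds change, the electronic energy at B3LYP-D3(BJ)/def2-SVP in the gas phase stands at 12.0 kcal/mol above the complex of the two partners; C7-C9 is 2.63 Å long (bond order 0.06), C1-C2 is 2.70 Å long (0.04).

Where does the transition state lie? The transition state comes at 51% of the stretch of the path in which the bonds change. The blind forecast that the transition state would be central holds: judged by how far the bond changes have come, the transition state is central. At that transition state the calculation finds a barrier in electronic energy above the complex of the two partners at B3LYP-D3(BJ)/def2-SVP in the gas phase that comes to 25.7 kcal/mol. Beside it stands a barrier in electronic energy above the complex of the two partners at ωB97M-V/def2-TZVP//B3LYP-D3(BJ)/def2-SVP in the gas phase that comes to 26.9 kcal/mol. For the height of the climb, the blind forecast of 20.0 kcal/mol for the barrier in electronic energy above the complex of the two partners at B3LYP-D3(BJ)/def2-SVP in the gas phase came out 5.7 kcal/mol too low.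

Do C7-C9 and C1-C2 change one after the other? C7-C9 is half changed at 54% of the stretch of the path in which the bonds change, and C1-C2 is half changed at 58% of that stretch. The blind forecast that C7-C9 would change before C1-C2 along the path does not hold: along the path C7-C9 and C1-C2 change together. On the shape of the path, the forecast that the path would run in one stage holds: the path runs in one stage.

C7-C9 and C1-C2 are again the bonds to read: 76% into the stretch of the path in which the bonds change, the electronic energy at B3LYP-D3(BJ)/def2-SVP in the gas phase stands at 15.2 kcal/mol above the complex of the two partners; C7-C9 is 1.89 Å long (bond order 0.75), C1-C2 is 1.92 Å long (0.71). At 76% of that stretch the path is not yet at its end: the energy there lies 26.3 kcal/mol above the minimum at the product end of the path. The calculation gives a -11.1 kcal/mol reaction energy in electronic energy between the minima at the two ends of the path at B3LYP-D3(BJ)/def2-SVP in the gas phase. This step's reaction energy is better taken from ωB97M-V/def2-TZVP, which on the same geometries gives -20.5 kcal/mol.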